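I start at the reactant end of the path, with the ring as drawn. The step is `CC(C)(C)[C:9]1=[C:2](Cl)[CH2:6][O:3][C:7](=O)[CH2:4]1>>CC(C)(C)[C:9]([C:2](Cl)=[CH2:6])=[CH2:4].O=[C:7]=[O:3]`. I read the ring atom by atom. C9 carries the tert-butyl group and is double-bonded to C2. C2 carries the chlorine and is joined to the methylene carbon C6. C6 is joined to the ring oxygen O3, O3 to the carbonyl carbon C7, C7 to the methylene carbon C4, and C4 back to C9. That is a six-membered ring with one carbon-carbon double bond and an ester group inside it. As drawn, from left to right, this step is a retro-hetero-Diels-Alder loss of carbon dioxide from a 3,6-dihydro-2-pyranone to a diene.

Now I list what must change. Two ring bonds break: C4-C7 and C6-O3. C4-C7 joins a methylene carbon to the carbonyl carbon. C6-O3 joins the other methylene carbon to the ring oxygen. Once both are gone, C7 and O3 leave with the carbonyl oxygen as carbon dioxide. The carbons C4, C9, C2 and C6 remain as an open chain. Four bonds change their order as well. C4-C9 rises to a double bond. C2-C6 rises to a double bond. C9-C2 drops to a single bond. O3-C7 rises to a double bond. I write the chain out in order: C4, C9, C2, C6. It has a double bond at each outer pair and a single bond in the middle, so it is the diene. The chlorine and the tert-butyl group stay on their carbons as drawn.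

Three things are open. How high is the barrier? Where on the path does the transition state lie? And do C4-C7 and C6-O3 change together or one after the other? I take them in that sequence.

Energies are given in electronic energy at B3LYP-D3(BJ)/def2-SVP in the gas phase, unless something else is named, and a barrier is counted from the minimum at the reactant end of the path. Charges are IAO charges and bond orders are Wiberg bond orders in the IAO basis.

My eye stays on the two ring bonds that must break. I take a point near the start of the stretch and read those two bonds there. At 1% of the stretch of the path in which the bonds change the electronic energy at B3LYP-D3(BJ)/def2-SVP in the gas phase is 12.9 kcal/mol above the minimum at the reactant end of the path, with C4-C7 at 1.52 Å (bond order 0.94), C6-O3 at 1.59 Å (0.86).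

Now I look up the path to its summit and settle the height. The climb comes out as a 40.3 kcal/mol barrier in electronic energy above the minimum at the reactant end of the path at B3LYP-D3(BJ)/def2-SVP in the gas phase. Beside it I set a 45.6 kcal/mol barrier in electronic energy above the minimum at the reactant end of the path at ωB97M-V/def2-TZVP//B3LYP-D3(BJ)/def2-SVP in the gas phase.

On to the place. Where in the stretch does the summit stand? The transition state comes at 52% of the stretch of the path in which the bonds change. Judged by how far the bond changes have come, the transition state is central.

I commit to that and go to the third question. Two bonds break, and the ring has to lose both. Do they go as separate events? The path runs in one stage. Along the path C6-O3 changes before C4-C7. Each bond gets its own mark on the stretch. C6-O3 reaches half of its change at 40% of the stretch of the path in which the bonds change, and C4-C7 reaches half of its change at 61% of that stretch. C6-O3 is further along than C4-C7 at the transition state.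

Now the structure at the transition state itself. I read the same two ring bonds there. At 52% of the stretch of the path in which the bonds change the electronic energy at B3LYP-D3(BJ)/def2-SVP in the gas phase is 40.3 kcal/mol above the minimum at the reactant end of the path, with C4-C7 at 1.75 Å (bond order 0.63), C6-O3 at 2.20 Å (0.28). The point at 52% of that stretch is not the path's end: its energy stands 41.7 kcal/mol above the minimum at the product end of the path. The step has a reaction energy of -1.4 kcal/mol in electronic energy between the minima at the two ends of the path at B3LYP-D3(BJ)/def2-SVP in the gas phase.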